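How high is the barrier of this step, and how close does a forecast from the structures alone come?

Let us begin with what the forecaster could see. It had the drawn structures and the bonds that change, and it had no number of the calculation. The reaction in front of it is this: `[O-:8][C@@](c1n(C)c2ccc(C)cc2c1Sc1ccc(cc1)Cl)(OCC(F)(F)F)[NH2+:10]CCC.c1ccc[c:9](=[O:5])[nH:4]1>>FC(F)(F)CO[C@@]([OH:8])(c1n(C)c2ccc(cc2c1Sc1ccc(Cl)cc1)C)[NH:10]CCC.[OH:5][c:9]1cccc[n:4]1`

The change drawn is a proton relay by way of 2-pyridone which converts a zwitterionic tetrahedral adduct into the neutral one.

Read the left side slowly. N10 carries H10 and a formal positive charge. O8 carries a formal negative charge, and both atoms sit on the same tetrahedral carbon. In the pyridone, N4 bears H4, and C9 is double-bonded to O5. Reading across to the right side, O8-H4 and H10-O5 form, N10-H10 and N4-H4 break, and O5-C9 falls to a single bond.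

Now follow the forecaster. The forecaster reasoned that the separated charges should be very unfavourable, and it expected their neutralisation to release a lot of energy. The forecaster concluded that so strongly downhill a step should have a small barrier. It expected O8 to pull H4 first. That pull should leave the pyridone ring with anion character and make O5 much more basic. O5 should then pull H10 from N10. The forecaster pictured N4-H4 as clearly stretched at the saddle point. H10 should stay nearer N10 than O5 at that point.

With those expectations in place, we can turn to the calculation. OrbMol v2 (a neural network potential) produced energies and structures. Gas-phase electronic energy is meant, measured from the minimum at the start of the path, unless noted; at the reactant end the molecules lie together as one complex.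

Take the energy of the step as a whole first, where the computation gives a reaction energy of -2.4 kcal/mol, from the first minimum to the last, with the products together as one complex. At this level, and between these minima, the step is less downhill than the forecaster expected. Then comes the question you asked, and the answer is a barrier of 4.9 kcal/mol. The blind forecast of 3.0 kcal/mol for the barrier turned out 1.9 kcal/mol too low. The barrier is that of a single starting conformer.

Next, look at the proton H4 on the pyridone. The optimised structures have N4-H4 at 1.05 Å in the path's first minimum and N4-H4 at 1.33 Å at the saddle point. The forecast of 1.25 Å for N4-H4 turned out 0.08 Å too short.

The same proton has a new partner in O8, so look at that side too. The calculation yields O8-H4 measuring 1.16 Å in the transition structure and O8-H4 at 1.00 Å at the path's product end.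

For the next numbers we need one definition: GFN2-xTB gave the bond orders, of Wiberg's kind. The saddle point has N4-H4 with a bond order of 0.38 at the saddle point and O8-H4 with a bond order of 0.49.

Now go to the proton H10 on the other side of the ring of atoms. Its bond to nitrogen appears as N10-H10 at 1.05 Å at the reactant end and N10-H10 at 1.14 Å at the saddle. N4-H4 at the transition state, 1.33 Å, is longer than N10-H10, 1.14 Å. The computed bond orders on this side include N10-H10 with a bond order of 0.62 in the transition structure and H10-O5 with a bond order of 0.27. The pyridone's carbon-oxygen bond appears as O5-C9 with a bond order of 1.34.

One length remains, the bond that H10 makes to the pyridone oxygen. The structures give H10-O5 measuring 1.00 Å at the end of the path and H10-O5 at 1.38 Å at the saddle. The guess of 1.35 Å for H10-O5 lay 0.03 Å too short. The potential imitates ωB97M-V/def2-TZVPD. To match DFT on like steps, the energy of the saddle point was lowered by three tenths of a kcal/mol.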